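Let us write up the bonds to be made and broken, using the atom labels on this drawing: `COc1cccc(-c2ccc[n:2][c:4]2[N:1]=[N+:5]=[N-:8])c1>>COc1cccc(-c2ccc[n:2]3[c:4]2[n:1][n:5][n:8]3)c1`. Reading from left to right, N2-N8 is the one bond that forms, and no bond on the drawing breaks. N2 is a ring nitrogen, bonded to C4. C4 carries the azide chain, which runs from N1 through N5 to the end atom N8, with a formal plus charge on N5 and a formal minus charge on N8. So on the left N2 and N8 are linked through C4, N1 and N5. On the right of the arrow the open chain is gone. A five-membered ring of four nitrogens and one carbon is fused to the six-membered ring, and the formal charges have disappeared. The methoxyphenyl group stands on the carbon next to C4 on both sides of the arrow.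

As drawn, from left to right, this step is an azide-tetrazole ring closure.

A word on terms: by bond order is meant the Wiberg bond order in the IAO basis, by charge the IAO charge. The calculation puts two other bonds on our list: the order of C4-N1 goes up and the order of N5-N8 goes down.

That leaves us with some open questions. How high does the path climb between its two ends? Where along the stretch in which the bonds change does the transition state lie? How do the two ends of the path stand against one another? And how many stages does the path pass through?

One convention for all of us at the board: the level is B3LYP-D3(BJ)/def2-SVP in the gas phase and the energies are given in electronic energy, unless something else is named; a barrier is counted from the minimum at the reactant end of the path.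

We walk the path from the reactant end and keep our eyes on the distance between N2 and N8, the atoms of the new bond. In the calculation, at 2% of the stretch of the path in which the bonds change the electronic energy at B3LYP-D3(BJ)/def2-SVP in the gas phase is 13.5 kcal/mol above the minimum at the reactant end of the path, with N2-N8 at 2.45 Å (bond order 0.09).

Now to the top of the path. Where along the stretch does it come? The transition state comes at 43% of the stretch of the path in which the bonds change. Judged by how far the bond changes have come, the transition state is early.

How high is that top? The climb comes out as a barrier in electronic energy above the minimum at the reactant end of the path at B3LYP-D3(BJ)/def2-SVP in the gas phase that comes to 19.1 kcal/mol. Beside it we set a barrier in electronic energy above the minimum at the reactant end of the path at ωB97M-V/def2-TZVP//B3LYP-D3(BJ)/def2-SVP in the gas phase that comes to 19.4 kcal/mol.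

What about the stages we asked about? The path has a single stage.

At what place in the stretch does N2-N8 reach the midpoint of its change? N2-N8 reaches half of its change at 60% of the stretch of the path in which the bonds change.

Then we return to the same pair of atoms and read their distance and bond order once more. On the computed path, at 50% of the stretch of the path in which the bonds change the electronic energy at B3LYP-D3(BJ)/def2-SVP in the gas phase is 18.9 kcal/mol above the minimum at the reactant end of the path, with N2-N8 at 1.96 Å (bond order 0.48).

The point at 50% of that stretch is not the path's end: its energy stands 21.3 kcal/mol above the minimum at the product end of the path. The calculation finds a -2.4 kcal/mol reaction energy in electronic energy between the minima at the two ends of the path at B3LYP-D3(BJ)/def2-SVP in the gas phase.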